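Notes on one saddle point, so start with the drawing: `Clc1ccc([N:7]=[N+:4]=[N-:3])cc1.C/[CH:2]=[CH:8]/CC#N>>C[C@@H:2]1[N:3]=[N:4][N:7](c2ccc(Cl)cc2)[C@H:8]1CC#N`. In the azide, N7 carries the chlorophenyl ring, with chlorine para to N7; N4 stands between N7 and the terminal nitrogen N3. In the alkene, C2 carries a methyl group and C8 a methylene that bears the cyano group. Each alkene carbon also has one hydrogen. In the product, N7 is bonded to C8 and N3 to C2, so the aryl nitrogen ends up next to the carbon with the cyano arm. Two bonds form: N7-C8 and N3-C2. N7-N4 drops to a single bond, and so does C8-C2. The new ring has five atoms: C2, N3, N4, N7 and C8.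

As drawn, from left to right, this step is a 1,3-dipolar cycloaddition of an azide to an alkene.

Geometries first: the saddle point and the minima on both sides were optimised at B3LYP-D3(BJ)/def2-SVP, and at the saddle point the reacting atoms form a ring of five atoms. Every other level here is a single point on those geometries. Open questions: how high is the barrier, what is the reaction energy, and how far does each number differ from level to level?

For the baseline, what follows is electronic energy at B3LYP-D3(BJ)/def2-SVP in the gas phase, with each barrier counted from the separated molecules, wherever nothing else is named. The calculation gives a barrier that comes to 13.0 kcal/mol above the separated molecules, in electronic energy at B3LYP-D3(BJ)/def2-SVP in the gas phase. The two sides of the step differ by a -28.3 kcal/mol reaction energy between the separate, relaxed molecules of the two sides, in electronic energy at B3LYP-D3(BJ)/def2-SVP in the gas phase.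

Single points now, starting with the two levels that share a basis set. The first has a barrier that comes to 21.2 kcal/mol above the separated molecules, in electronic energy at B3LYP/6-31G(d)//B3LYP-D3(BJ)/def2-SVP in the gas phase. Its reaction energy is a -22.1 kcal/mol reaction energy between the separate, relaxed molecules of the two sides, in electronic energy at B3LYP/6-31G(d)//B3LYP-D3(BJ)/def2-SVP in the gas phase. Against the baseline, from B3LYP-D3(BJ)/def2-SVP to B3LYP/6-31G(d)//B3LYP-D3(BJ)/def2-SVP the barrier, counted from the separated molecules, rises by 8.2 kcal/mol; both barriers are in electronic energy in the gas phase.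

The second of that pair returns a barrier that comes to 10.9 kcal/mol above the separated molecules, in electronic energy at B3LYP-D3(BJ)/6-31G(d)//B3LYP-D3(BJ)/def2-SVP in the gas phase. For the whole step it has a -30.4 kcal/mol reaction energy between the separate, relaxed molecules of the two sides, in electronic energy at B3LYP-D3(BJ)/6-31G(d)//B3LYP-D3(BJ)/def2-SVP in the gas phase. Here, from B3LYP-D3(BJ)/def2-SVP to B3LYP-D3(BJ)/6-31G(d)//B3LYP-D3(BJ)/def2-SVP the barrier, counted from the separated molecules, falls by 2.1 kcal/mol; both barriers are in electronic energy in the gas phase.

Next comes a different functional with a basis set of its own. This step then has a barrier that comes to 17.8 kcal/mol above the separated molecules, in electronic energy at M06-2X/6-311+G(d,p)//B3LYP-D3(BJ)/def2-SVP in the gas phase. Alongside it stands a -32.2 kcal/mol reaction energy between the separate, relaxed molecules of the two sides, in electronic energy at M06-2X/6-311+G(d,p)//B3LYP-D3(BJ)/def2-SVP in the gas phase. Written as a shift, from B3LYP-D3(BJ)/def2-SVP to M06-2X/6-311+G(d,p)//B3LYP-D3(BJ)/def2-SVP the barrier, counted from the separated molecules, rises by 4.8 kcal/mol; both barriers are in electronic energy in the gas phase.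

Last, one functional on two basis sets. The first entry is a barrier that comes to 13.2 kcal/mol above the separated molecules, in electronic energy at PBE0-D3(BJ)/def2-SVP//B3LYP-D3(BJ)/def2-SVP in the gas phase. With it goes a -35.8 kcal/mol reaction energy between the separate, relaxed molecules of the two sides, in electronic energy at PBE0-D3(BJ)/def2-SVP//B3LYP-D3(BJ)/def2-SVP in the gas phase. As a shift, from B3LYP-D3(BJ)/def2-SVP to PBE0-D3(BJ)/def2-SVP//B3LYP-D3(BJ)/def2-SVP the barrier, counted from the separated molecules, moves by 0.2 kcal/mol: the two values count as about the same; both barriers are in electronic energy in the gas phase.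

The second entry is a barrier that comes to 16.6 kcal/mol above the separated molecules, in electronic energy at PBE0-D3(BJ)/def2-TZVP//B3LYP-D3(BJ)/def2-SVP in the gas phase. With that goes a -31.0 kcal/mol reaction energy between the separate, relaxed molecules of the two sides, in electronic energy at PBE0-D3(BJ)/def2-TZVP//B3LYP-D3(BJ)/def2-SVP in the gas phase. The final shift for these notes: from B3LYP-D3(BJ)/def2-SVP to PBE0-D3(BJ)/def2-TZVP//B3LYP-D3(BJ)/def2-SVP the barrier, counted from the separated molecules, rises by 3.6 kcal/mol; both barriers are in electronic energy in the gas phase.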